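Start with what sits on and next to the reacting atoms in the drawing: `C1C[C@@H:1]([O:9][CH:4]=[O:3])[CH2:5]C1>>[OH:3][CH:4]=[O:9].C1C[CH:1]=[CH:5]C1`. The step drawn here, read from left to right, is an ester pyrolysis (syn elimination of an acid from a carboxylic or carbonic ester).

The reactant is cyclopentyl formate, and its ring has five carbons. C1 is the ring carbon that carries the ester oxygen O9 and one hydrogen, and the drawing gives it a stereo mark only because the labels tell its otherwise identical ring branches apart. C5 is a ring methylene bonded directly to C1, and H5 is one of its two hydrogens. The other three ring carbons are plain methylenes with no label; they carry no substituent and none of their bonds changes. O9 links C1 to C4, the formyl carbon. C4 bears one hydrogen and is double-bonded to O3, the carbonyl oxygen of the ester. So the ester group sits on C1, and the hydrogen that changes partners sits on the neighbouring carbon.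

Now the bonds, all between named atoms. H5-C5 breaks and H5-O3 forms, which puts that hydrogen on the carbonyl oxygen. C1-O9 breaks, which cuts the ester group off the ring. C5-C1 rises to a double bond. On the ester side, O9-C4 rises to a double bond and C4-O3 drops to a single bond, so the two oxygens swap roles. At the saddle point the reacting atoms form a ring of six atoms: H5, O3, C4, O9, C1 and C5.

The right side holds two molecules. One is formic acid, `[O:9]=[CH:4][OH:3]`, with O3 now bearing the hydroxyl hydrogen and O9 as its carbonyl oxygen. The other is cyclopentene, `[CH:5]1=[CH:1]CCC1`, where C1 and C5 each bear one hydrogen.

In this class one molecule passes through the saddle point; level, geometries and harmonic frequencies: B3LYP-D3(BJ)/def2-SVP, gas phase; both barriers count from the reactant at its lowest located minimum. Added here is the change in zero-point energy, the energy that a molecule's vibrations keep even at absolute zero. 42.4 kcal/mol in electronic energy, 37.8 kcal/mol with zero-point energy: a correction of -4.6 kcal/mol. Over 208 counted reactions of the class: a median of -4.7 kcal/mol, -5.1 kcal/mol to -4.2 kcal/mol for four in five. What to try on a further reaction of the class: take off 4.7 kcal/mol, allow a margin of 0.5 kcal/mol; at least four cases in five stayed inside that. Here: 37.7 kcal/mol with the median correction, 37.8 kcal/mol by the calculation: 0.1 kcal/mol apart, inside the margin.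

How often such an estimate holds was counted on some computed cases of the class; for further cases it may hold less often.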